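`CC(=O)O[C@H:2]1[CH2:4][CH:6]=[N:5]1`

C4-C2 has to break. C4-C6 rises to a double bond, N5-C2 rises to a double bond, and C6-N5 drops to a single bond. The starting molecule is a ring of four atoms with an acetoxy group on one carbon, and that carbon is C2. Both paths change this same list of bonds. What separates them is the name of the imidate they end in: the E-imidate path is `CC(=O)O[C@H:2]1[CH2:4][CH:6]=[N:5]1>>CC(=O)O/[CH:2]=[N:5]/[CH:6]=[CH2:4]`, and the Z-imidate path is `CC(=O)O[C@@H:2]1[CH2:4][CH:6]=[N:5]1>>CC(=O)O/[CH:2]=[N:5]\[CH:6]=[CH2:4]`. The two drawings of the reactant are mirror images, but either enantiomer can take either path.

Two drawn routes prove nothing yet, so what has to be known? How far has C4-C2 gone at each transition state? How high does each barrier stand above the common zero? Do the two products differ in energy? And what, if anything, goes with the gap between the barriers?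

Start with the transition states, one path at a time. How far a bond has come is read from its bond order, and by bond order is meant the Wiberg bond order in the IAO basis, at B3LYP-D3(BJ)/def2-SVP. The first optimised structure has C4-C2 at 2.07 Å at the E-imidate transition state. A distance is one measure, and a careful reader asks for a second. The bond order supplies it: C4-C2 stands at 46% of its change in bond order. The same two questions go to the other saddle point, which has C4-C2 at 2.14 Å at the Z-imidate transition state. Its bond order is the second measure again: C4-C2 stands at 48% of its change in bond order. Does either structure lean toward one end of its path? In the calculation, the transition state is central in both paths.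

Next comes the question of height. Barriers are counted from the reactant at its lowest located minimum; unless something else is named they are given in electronic energy, in the gas phase, at ωB97M-V/def2-TZVP//B3LYP-D3(BJ)/def2-SVP. Set side by side, going from the Z-imidate path to the E-imidate path lowers the barrier in electronic energy above the reactant at its lowest located minimum at ωB97M-V/def2-TZVP//B3LYP-D3(BJ)/def2-SVP in the gas phase by 13.5 kcal/mol, from 42.5 kcal/mol to 29.0 kcal/mol. On that gap, the E-imidate path is favoured over the Z-imidate path, of the paths computed. A sceptic repeats the comparison with the energies of the geometry step: the barrier in electronic energy above the reactant at its lowest located minimum at B3LYP-D3(BJ)/def2-SVP in the gas phase on the Z-imidate path, 39.4 kcal/mol, is higher than that on the E-imidate path, 26.2 kcal/mol.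

Could the gap simply copy the energies of the products? Turning to the two sides of the reaction, the reaction energy in electronic energy between the separate, relaxed molecules of the two sides at ωB97M-V/def2-TZVP//B3LYP-D3(BJ)/def2-SVP in the gas phase on the Z-imidate path, -8.0 kcal/mol, and that on the E-imidate path, -8.4 kcal/mol, are about the same. Does the bond order at the saddle points tell the paths apart? In the optimised structures, the share of its change in bond order that C4-C2 has made at the Z-imidate transition state, 48%, and that at the E-imidate transition state, 46%, are about the same. One measure is left to ask about.

Does the C4-C2 distance at the transition state go along with the barrier here?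

In this pair the lower barrier in electronic energy above the reactant at its lowest located minimum at ωB97M-V/def2-TZVP//B3LYP-D3(BJ)/def2-SVP in the gas phase goes with the shorter C4-C2 distance at the transition state.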